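The forecaster had a drawing to work from and little else: the two structures, the bonds that change, the method and the medium, with no number from the calculation. It could read off which groups sit on which carbons; it could not see an energy, a distance or a bond order. The step as drawn is `CO[C:3](=O)[C@@:8]1(C)[CH:2]=[CH:9][C:6](c2cccc(F)c2)=[CH:1]1>>CO[C:3](=O)[C@H:1]1[C:8](C)=[CH:2][CH:9]=[C:6]1c1cccc(F)c1`. As drawn, from left to right, this step is a [1,5]-sigmatropic shift of an acyl group around a cyclopentadiene ring.

The molecule on the left holds a five-membered carbon ring. One ring carbon, C8, is saturated and carries a methyl group and the ester group, whose carbonyl carbon is C3. The other four ring carbons make up a diene, with a fluorophenyl ring on C6 and a hydrogen on C1. In the drawing, C3-C8 breaks and C3-C1 forms, so the ester group moves to the neighbouring ring carbon. The ring bonds shift with it: C8-C2 and C6-C9 rise to double bonds, while C1-C6 and C9-C2 drop to single bonds.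

The forecaster reasoned that a carbonyl carbon would migrate far more easily than a plain alkyl group. It reasoned that in a bridged transition state the carbonyl pi system could accept electron density from the diene while the breaking and forming bonds were both partly made. The forecaster concluded that the barrier should land well under that of a methyl shift. The forecaster then guessed a single figure for that barrier.

The forecaster judged the product to be the more stable end of the step. It reasoned that the methyl on C8 and the aryl group on C6 would both sit on alkene carbons of a more substituted conjugated diene. The forecaster reasoned that a step running downhill should have its transition state on the reactant side. It expected C3-C8 to be the shorter of the two partial bonds and C3-C1 the longer. Both should be long partial bonds in a bridged geometry. The forecaster guessed a length for each and an early position for the transition state.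

Now to the calculation, where energies are given in electronic energy at B3LYP-D3(BJ)/def2-SVP in the gas phase, unless something else is named, and a barrier is counted from the minimum at the reactant end of the path. For the cost of moving the ester group, the calculation gives a 26.3 kcal/mol barrier in electronic energy above the minimum at the reactant end of the path at B3LYP-D3(BJ)/def2-SVP in the gas phase. The blind forecast of 24.0 kcal/mol for the barrier in electronic energy above the minimum at the reactant end of the path at B3LYP-D3(BJ)/def2-SVP in the gas phase was 2.3 kcal/mol too low. The step as a whole comes with a reaction energy in electronic energy between the minima at the two ends of the path at B3LYP-D3(BJ)/def2-SVP in the gas phase that comes to -6.3 kcal/mol.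

Next comes the geometry of the two bonds at the migrating carbon. The bond that breaks shows C3-C8 at 1.54 Å at the reactant end of the path and C3-C8 at 1.84 Å at the transition state. The forecast of 2.15 Å for C3-C8 was 0.31 Å too long. On the other side of the migrating carbon, the bond that forms shows C3-C1 at 1.52 Å at the product end of the path and C3-C1 at 1.83 Å at the transition state. The forecast of 2.25 Å for C3-C1 was 0.42 Å too long.

Bond orders tell how far each change has gone, and by bond order is meant the Wiberg bond order in the IAO basis, by charge the IAO charge. Around the ring, the calculation has a C8-C2 bond order of 1.28 at the transition state and a C6-C9 bond order of 1.35. Elsewhere in the ring stand a C1-C6 bond order of 1.30 and a C9-C2 bond order of 1.49. At the migrating carbon the optimised structure has a C3-C8 bond order of 0.47 and a C3-C1 bond order of 0.46. Along the path the bonds change in one stage, and along the path C3-C8 and C3-C1 change together. C3-C8 has covered 49% of the way to its product bond order at the transition state, and C3-C1 has covered 48% of the way to its product bond order. The two forming and breaking bonds have made 49% of their change in bond order on average. The blind forecast that the transition state would be early does not hold: this is a central transition state.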